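Look at the reactant before anything else, `C=[C:1]([C:8](N)=O)[CH2:9][OH:5]`. C1 is an alkene carbon that carries a terminal methylene group, the amide carbon C8 and the methylene carbon C9. C8 bears an amino group and a carbonyl oxygen. C9 bears the hydroxyl oxygen O5, which keeps its hydrogen in the product. The products are `C=[C:1]=[CH2:9]` and `N[C:8](=O)[OH:5]`.

Which bonds have to change? C8-O5 forms. C8-C1 breaks. C9-O5 breaks. C9-C1 rises to a double bond. Count the reacting atoms and you find C1, C8, O5 and C9, so the transition state holds a ring of four atoms.

What would you guess from the drawing alone? A forecaster who saw only the structures tried. The forecaster reasoned that a four-centre fragmentation in which all bonds change at once should be disfavoured by symmetry. It reasoned that a lone pair on O5 could add to the carbonyl carbon, and that this polar help should take something off the cost. The forecaster argued that C1 would offer no good leaving-group character and that no proton transfer would assist. For the geometry it expected C8-C1 to be stretched beyond a normal bond, since the forecaster thought the incipient allene would carry the developing negative charge on C1. The forecaster held that oxygen addition to a carbonyl should become strong only near the product side, so that C8-O5 would still be long. It expected the breaking carbon-carbon bond to have changed its bond order by a greater share than the forming carbon-oxygen bond.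

Now to the saddle point itself. The calculation gives lengths of 1.63 Å for C8-O5 and 1.84 Å for C8-C1 and 2.04 Å for C9-O5 at the transition state. On the forming bond, the forecast of 1.95 Å for C8-O5 came out 0.32 Å too long. On the breaking carbon-carbon bond, the forecast of 2.05 Å for C8-C1 came out 0.21 Å too long.

How far has each bond come? A word on the yardstick: charges are IAO charges and bond orders are Wiberg bond orders in the IAO basis, at B3LYP-D3(BJ)/def2-SVP on the data set's geometries. The calculation gives C8-O5 with a bond order of 0.62 at the transition state, C8-C1 with a bond order of 0.49 and C9-O5 with a bond order of 0.34. The bond between C9 and C1 also responds, and the calculation gives C9-C1 with a bond order of 1.37. In shares of the whole change, C8-O5 has made 60% of its change in bond order, and C8-C1 has made 49% of its change in bond order. For the third bond, C9-O5 has made 65% of its change in bond order. Set the two breaking bonds side by side: C9-O5 is further along than C8-C1 at the transition state. For the two bonds at oxygen, at the transition state, C9-O5 and C8-O5 are about equally far along. On the pair that the forecaster compared: the blind forecast that C8-C1 would be further along than C8-O5 at the transition state has the numbers leaning against it: they put C8-O5 ahead, though not by enough on every measure for a firm call. Where does the saddle point stand between the two sides? By the calculation, the transition state is central, with a synchronicity of 0.92 at the transition state.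

Where does the charge sit in the ring? The calculation puts 0.53 e on C8 at the transition state and -0.57 e on O5, with -0.07 e on C1 and -0.08 e on C9.

Only now do you need energies, and a convention for them: unless something else is named, an energy here is an electronic energy at B3LYP-D3/TZVP in the gas phase, and a barrier is counted from the reactant as the data set optimised it on its own. The energies are the RGD1 data set's own, at B3LYP-D3/TZVP; the set assigned the saddle point to this reaction with a trained classifier and reports no path followed from it at a DFT level; bond orders and charges are ours, at B3LYP-D3(BJ)/def2-SVP on the data set's geometries. How high is the climb? The calculation gives a barrier of 83.1 kcal/mol in electronic energy at B3LYP-D3/TZVP in the gas phase (above the reactant as the data set optimised it on its own). Against that number, the blind forecast of 60.0 kcal/mol for the barrier in electronic energy at B3LYP-D3/TZVP in the gas phase (above the reactant as the data set optimised it on its own) came out 23.1 kcal/mol too low. How do the two sides compare? The calculation gives a reaction energy of 25.4 kcal/mol in electronic energy at B3LYP-D3/TZVP in the gas phase (between the molecules of the two sides, each as the data set optimised it on its own). And the way back, allene plus carbamic acid? For that direction the calculation gives a reverse barrier of 57.6 kcal/mol in electronic energy at B3LYP-D3/TZVP in the gas phase (above the separate products, each as the data set optimised it on its own).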